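`CC(C)(c1ccc(F)cc1)[C:8]#[CH:1].C[S:6][OH:5]`

C1-H5 and C8-S6 have to be made and O5-H5 has to be broken in `CC(C)(c1ccc(F)cc1)[C:8]#[CH:1].C[S:6][OH:5]>>CC(C)(c1ccc(F)cc1)[C:8](=[CH2:1])[S@@:6](C)=[O:5]`. As drawn, from left to right, this step is a syn addition of a sulfenic acid to an alkyne over five centres, giving the vinyl sulfoxide. The alkyne `[CH:1]#[C:8]C(C)(C)c1ccc(F)cc1` is terminal: C1 carries one hydrogen and is triply bonded to C8. C8 has no hydrogen; its other neighbour is a carbon that bears two methyl groups and a phenyl group with fluorine in the para position. The sulfenic acid `C[S:6][OH:5]` is a chain of three heavy atoms, a methyl carbon, S6 and O5, with H5 bonded to O5. S6 has two neighbours there, its methyl group and O5, each joined by a single bond. H5 passes from O5 to C1, where it joins the hydrogen already on that carbon and makes a methylene end. S6 takes C8 as its new bonding partner, and C1 receives no sulfur. C1-C8, a triple bond in the alkyne, is drawn as a double bond in the vinyl sulfoxide `[CH2:1]=[C:8]([S@@:6](C)=[O:5])C(C)(C)c1ccc(F)cc1`. C8 bears S6 and the carbon with the two methyl groups, and C1 carries hydrogens alone. S6 has three neighbours in the product, its methyl group, C8 and O5, with O5 drawn doubly bonded to it and bearing no hydrogen. S6 is a stereocentre there, drawn in one configuration. Each barrier stands above the separated molecules; the barriers told here are electronic energies, all at B3LYP-D3(BJ)/def2-SVP; the geometries are those optimised in the gas phase, and a solvent model enters by single-point energies on them. This step's barrier is 3.8 kcal/mol in the gas phase and 6.9 kcal/mol in a conductor-like polarizable continuum model of acetonitrile: the change of medium shifts the barrier by +3.1 kcal/mol. Across the 338 steps counted in this class, this change of medium moves the barrier by +3.0 kcal/mol in the median; +2.3 kcal/mol to +3.7 kcal/mol covers eight of ten steps; this step is one of the counted; it lies within that span. Should a further step of the class come up, its barrier in the gas phase plus 3.0 kcal/mol stands for the one in the conductor-like model of acetonitrile, in most cases within 0.7 kcal/mol, the span's greatest distance from the median; the margin is as wide as the shift scatters in the class and says nothing of a model's accuracy. On the present step 3.8 kcal/mol plus 3.0 kcal/mol comes out at 6.8 kcal/mol; the calculation in the conductor-like model of acetonitrile gives 6.9 kcal/mol, a distance of 0.1 kcal/mol, inside the margin; the barrier in the gas phase, left as it is, lies 3.1 kcal/mol from the value computed in the conductor-like model of acetonitrile.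

How often such an estimate holds was counted on some computed cases of the class; for further cases it may hold less often.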